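The forecaster pictured a formyl carbon that would travel along a chain of three carbons. The drawn structures set the frame. In `C=[C:2]=[CH:4][CH:7](N)[CH:9]=O` the formyl carbon C9 is bonded to C7, which also bears the amino group, and C7 is joined through C4 to the central allene carbon C2. In `C=[C:2]([CH:9]=O)/[CH:4]=[CH:7]\N` the formyl group stands on C2. The bond C9-C7 breaks and the bond C2-C9 forms. The bond C2-C4 drops to a single bond, and C4-C7 rises to a double bond. The reacting atoms C2, C4, C7 and C9 form a ring of four atoms at the transition state.

The forecaster reasoned that the lone pair of the amino group would feed the C4-C7 linkage while C9-C7 stretches, so that C7 would never be left as a bare cationic or radical centre. It thought that the allene pi electrons would supply the new bond to C2. The migrating aldehyde carbon was thought to be able to keep partial contact with both termini. The forecaster argued that the conjugated product should pull the barrier down somewhat. The forecaster also judged that the geometry of such a shift would be awkward, so it expected a cost that these helpers could only soften. On the geometry, the forecaster reasoned that the bond made and the bond broken should be of like strength. It concluded that the saddle point should be close to symmetric and central, with the forming contact expected to be slightly the longer of the two.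

The geometry comes before the energy. The calculation gives lengths of 2.12 Å for C2-C9 and 2.11 Å for C9-C7 at the transition state. For reference, the optimised structures show C9-C7 measuring 1.53 Å at the reactant end of the path and C2-C9 measuring 1.50 Å at the product end of the path. How far each bond has changed needs a definition: by bond order is meant the Wiberg bond order in the IAO basis, by charge the IAO charge, at B3LYP-D3(BJ)/def2-SVP. The calculation assigns a bond order of 0.35 for C2-C9 at the transition state and a bond order of 0.30 for C9-C7. In terms of progress, C2-C9 has made 33% of its change in bond order, whereas C9-C7 has made 68% of its change in bond order. As for the course of the path, along the path the bonds change in one stage, and along the path C9-C7 changes before C2-C9.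

The energy needs its convention: barriers are counted from the minimum at the reactant end of the path; unless something else is named they are given in electronic energy, in the gas phase, at ωB97M-V/def2-TZVP//B3LYP-D3(BJ)/def2-SVP. The calculation gives a 55.9 kcal/mol barrier in electronic energy above the minimum at the reactant end of the path at ωB97M-V/def2-TZVP//B3LYP-D3(BJ)/def2-SVP in the gas phase. Across the whole step it gives a reaction energy of -22.2 kcal/mol in electronic energy between the minima at the two ends of the path at ωB97M-V/def2-TZVP//B3LYP-D3(BJ)/def2-SVP in the gas phase.

The verdicts go item by item. On the barrier: the blind forecast of 28.0 kcal/mol for the barrier in electronic energy above the minimum at the reactant end of the path at ωB97M-V/def2-TZVP//B3LYP-D3(BJ)/def2-SVP in the gas phase came out 27.9 kcal/mol too low. On the forming bond: the blind forecast of 2.08 Å for C2-C9 at the transition state came out 0.04 Å too short, which counts as a hit. On the breaking bond: the forecast of 2.05 Å for C9-C7 came out 0.06 Å too short, which counts as a hit. On the position of the saddle point: the blind forecast that the transition state would be central holds: this is a central transition state.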